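How high is the barrier for this hydrogen to hop onto palladium? Here is the step, and the first job is to read what sits on the metal.

`[Pd+:5]<-1([C@H:4](C(OC)=O)[CH2:6]c2n(c3nc(C)nc(c3c2)N)[C@@H]2O[C@H](CO)[C@@H](O)C2)<-[P:3](C)(C)CCC[P:1]1(C)C>>[PdH+:5]<-1<-2(<-[P:1](C)(CCC[P:3]1(C)C)C)<-[CH:6](=[CH:4]2C(OC)=O)c1cc2c(nc(nc2N)C)n1[C@@H]1O[C@H](CO)[C@@H](O)C1`

In kind, the step is a beta-hydride elimination at cationic palladium. Arrows mark atoms through which ligands lend electrons to the metal, and neighbouring carbons with arrows are held side-on as one unit. The neural network potential OrbMol v2 produced both geometries and energies. At the start Pd5 carries bis(dimethylphosphino)propane. The other partner on the metal is C4, which carries a methyl ester and is bonded to C6, and C6 carries a fused heteroaromatic ring system with an oxygen-containing ring on its nitrogen. In the drawing Pd5-H6 forms while C6-H6 breaks; C6 joins Pd5 as part of the bound alkene. It is not drawn, but at the start H6 and C6 are already held by Pd5, an agostic contact. The whole bears one positive charge in all, with no counterion.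

The forecaster saw the drawing, the type of step and a note on the start, and no number, and reasoned that a chelated cation with C6-H6 already held against the palladium had little reorganising left to do. The bond was pre-stretched, the vacant site was filled by that contact, and no ligand had to leave, which pointed to a small barrier. The two electron-rich phosphorus donors and the hungry cationic metal promised a firm contact and ready acceptance of the hydride, yet H6 ended up opposite P3, where hydride and phosphine competed across the metal, and that penalty kept the hydride alkene form above the start. The ester on C4 loosened a poorer carbon donor, while the new alkene gained stabilisation from both the ester and the ring on C6 and took back-donation well, which offset much of the penalty and left the step only mildly uphill. The forecaster allowed the heteroaryl group a little strain as it turned into the alkene plane, and this nudged the barrier up. A mildly uphill step suggested a product-like saddle, with Pd5-H6 almost formed and C6-H6 substantially broken.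

Now the calculation. OrbMol v2 aims to copy ωB97M-V/def2-TZVPD, and a small network taught at that level on similar steps corrected its electronic energies. Zero-point energy is left out of the electronic energies, while a hydrogen moves in this step. Counting starts at the starting minimum, in gas-phase electronic energy. The step takes a climb of 6.8 kcal/mol to the saddle point. The barrier comes from a single initial conformer. The forecast of 5.0 kcal/mol for the barrier was 1.8 kcal/mol too low. Counted from the start, the final form is 2.5 kcal/mol higher. For the end minus the start the forecast came to 3.0 kcal/mol, 0.5 kcal/mol too high.

On to the bond that breaks. C6-H6 is 1.18 Å before the step and 1.75 Å at the saddle point. The guess for C6-H6 at the saddle point, 1.48 Å, turned out 0.27 Å too short. Then the bond that forms. At the transition state Pd5-H6 is 1.59 Å, after the step 1.57 Å. For Pd5-H6 at the saddle point the forecast came to 1.60 Å, 0.01 Å too long. Next, the carbons on the metal. Pd5-C6 moves from 2.36 Å before the step to 2.29 Å in the transition structure. Before the step Pd5-C4 is 2.05 Å, at the transition state 2.15 Å, after the step 2.30 Å. Before the step C4-C6 is 1.49 Å, at the saddle point 1.41 Å, after the step 1.37 Å. Then the two phosphorus donors. Before the step Pd5-P3 is 2.25 Å, at the transition state 2.34 Å, after the step 2.37 Å. Pd5-P1 passes from 2.34 Å through 2.28 Å at the saddle point to 2.25 Å. At the saddle point the angle P1-Pd5-H6 is 88°, after the step 78°. Last, some bookkeeping on the shape. At the end the two groups on the bound alkene stand on opposite sides of the double bond. At the start C4 stands across Pd5 from P1, at the end the former H6 from P3, and no rearranged form was calculated. The other steps of the cycle were left out.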